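The bonds to break can be read straight off the drawing, `Clc1ccc([C:5]2=[C:2](Cl)[C:9](=[O:6])[C:10](=[O:8])[O:3]2)cc1>>[O+:8]#[C-:10].Clc1ccc([C:5](=[O:3])[C:2](Cl)=[C:9]=[O:6])cc1`: O3-C10 breaks and C10-C9 breaks. Which bond has to be made between atoms that start apart? None: every other change runs along bonds that are already there. As drawn, from left to right, this step is a loss of carbon monoxide from a furan-2,3-dione to an alpha-oxoketene.

What are you looking at on the left? The reactant, `[O:8]=[C:10]1[O:3][C:5](c2ccc(Cl)cc2)=[C:2](Cl)[C:9]1=[O:6]`, is a five-membered ring of C5, C2, C9, C10 and O3. Walk round it with me. C5 carries a para-chlorophenyl group and is joined by a double bond to C2. C2 carries a chlorine atom. C9 is a ketone carbon with O6 as its oxygen. C10 is bonded to C9, to O3 and, by a double bond, to O8, so C10, O8 and O3 make up a cyclic ester group. O3 closes the ring back to C5.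

What stands on the right? Two molecules. `[C-:10]#[O+:8]` is carbon monoxide, made of C10 and O8 alone. `[O:6]=[C:9]=[C:2](Cl)[C:5](=[O:3])c1ccc(Cl)cc1` is an open chain: the para-chlorophenyl group on C5, O3 as the carbonyl oxygen of C5, then C2 with its chlorine, then C9 and O6 as the ketene end.

How do the drawn bonds have to shift? O3-C5 rises to a double bond. C2-C5 drops to a single bond. C9-C2 rises to a double bond. C10-O8 rises to a triple bond, drawn with a formal positive charge on O8 and a formal negative charge on C10.

Now look at what sits around the two bonds that break. C10 is the atom they share, and its one remaining partner is O8. O3, at the other end of O3-C10, is bonded to C5, the carbon with the para-chlorophenyl group. C9, at the other end of C10-C9, carries O6 and is bonded to C2, the carbon with the chlorine atom. You will find both substituents one atom away from those bond ends.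

How far a bond has come means the share that it has made of its change in Wiberg bond order between the path's two ends; energies are electronic, at B3LYP-D3(BJ)/def2-SVP, in the gas phase, counted from the minimum at the reactant end of the path. The barrier comes to 35.3 kcal/mol, the reaction energy to +25.9 kcal/mol. The saddle point in numbers: O3-C10 2.16 Å (bond order 0.19) and C10-C9 2.15 Å (bond order 0.30). On the mean the two breaking bonds have come 74% of their way at the saddle point; the 158 steps of its class computed alike show a median of 69%, eight of ten between 65% and 74%: this step lies at the upper edge of that span, within a point of its end. Up to a reaction energy of +18.8 kcal/mol, their median, these steps make up the less uphill half, with saddle points at a median of 67%; the other half at 72%: in this class the bonds have come less far at the saddle points of the less uphill steps; this step is of the more uphill half. From class to class: of the 87 classes computed alike, the third whose median reaction energies are the most downhill (-107.9 kcal/mol to -31.5 kcal/mol) has its classes' saddle points at a median of 27%, the middle third 39%, the third at the uphill end (-9.5 kcal/mol to +39.7 kcal/mol) 51%; this step's class, at +18.8 kcal/mol, is of the last third; for related steps textbooks know this direction, the more downhill the earlier the saddle point, as the Hammond postulate. Of every 100 steps of this step's class 78 have the bond in O3-C10's place further along at the saddle point, 0 the one in C10-C9's place, and in 22 the two are level or no call can be made; in this step O3-C10 is the further along. On a next step of this step's class allow for 5 points to either side of the class's median: eight of ten or more of its steps lie within that; less far the less uphill that next step is. This step's reaction energy is better taken from ωB97M-V/def2-TZVP, which on the same geometries gives +18.3 kcal/mol. At ωB97M-V/def2-TZVP the median reaction energy for this step's class would be about +12 kcal/mol in place of +18.8 kcal/mol.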